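In `[Br:3][CH2:4]CCC[N:6](CCC)Cc1n(Nc2c3c(nn(-c4ccc(cc4C)OC)c3nc(C)n2)C)ccn1>>COc1ccc(c(C)c1)-n1c2c(c(nc(C)n2)Nn2ccnc2C[N+:6]2([CH2:4]CCC2)CCC)c(n1)C.[Br-:3]`, N6-C4 forms and C4-Br3 breaks. As drawn, the step is a displacement of bromide by an amine of the same chain, which closes a ring. N6 is a neutral amine nitrogen with three carbon groups on it: a propyl group, a methylene linked to a five-membered ring with two nitrogens, and a chain of four carbons. The terminal carbon of that chain, C4, is a methylene carrying Br3. The other rings and the N-H link are drawn the same on both sides. In the product N6 has four carbon groups and a formal positive charge. The new ring has five atoms, one nitrogen and four carbons, and bromide is the second product.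

As a bench chemist, I want a few plain things from the calculation. How long are the two bonds at the transition state? How far has each one changed there? How large is the barrier, and where does the step finish?

The carbon-bromine bond gives one reference: C4-Br3 at 1.95 Å at the path's reactant end. The saddle point shows 2.13 Å for N6-C4 and 2.43 Å for C4-Br3 in the transition state. The closed ring gives the other reference, N6-C4 at 1.52 Å at the end of the path.

Now, how far has each bond changed? On that, the bond orders are of Wiberg's kind, by GFN2-xTB. The computed structure has N6-C4 with a bond order of 0.27 at the saddle point and C4-Br3 with a bond order of 0.60.

That leaves the energies. Coordinates and energies were obtained with OrbMol v2 (a neural network potential). Gas-phase free energy (298 K and 1 atm, low modes treated after Grimme) is meant, counted from the starting minimum, unless noted. How high is the climb? The step comes with a 22.8 kcal/mol barrier. And where does it finish? The computation shows a -2.2 kcal/mol reaction energy, from one end of the path to the other, where the products remain together as an ion pair. The barrier rests on a single initial conformer. The potential was built to copy ωB97M-V in def2-TZVPD.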